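`CC1(N)C[C:7](C)(N)[C:5]1=O.[OH2:2]`

Four bonds change in this step. C7-C5 breaks and O2-H2 breaks; C5-O2 forms and C7-H2 forms. The whole of it reads `CC1(N)C[C:7](C)(N)[C:5]1=O.[OH2:2]>>CC(N)(C[CH:7](C)N)[C:5](=O)[OH:2]`.

What do the drawn structures say about these atoms? In `CC1(N)C[C:7](C)(N)[C:5]1=O` the carbonyl carbon C5 is a member of a four-membered carbon ring, and C7 is its ring neighbour, bearing a methyl group and an amino group. Water, `[OH2:2]`, brings O2 and H2. In the product `CC(N)(C[CH:7](C)N)[C:5](=O)[OH:2]` the ring is open: C5 has become the carbon of a carboxylic acid group with O2 as its hydroxyl oxygen, and C7 holds the former H2.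

How are the reacting atoms arranged at the saddle point? C5, O2, H2 and C7 form a ring of four atoms there. The saddle point and the minima on both sides of it were optimised at B3LYP-D3(BJ)/def2-SVP in the gas phase; every other level named below is a single point on those structures.

How high is the barrier, and how does the number differ from one level to another? A convention comes in here: unless something else is named, an energy here is an electronic energy at B3LYP-D3(BJ)/def2-SVP in the gas phase, and a barrier is counted from the separated molecules.

What does the geometry's own level give? The climb to the saddle point comes out as a 44.0 kcal/mol barrier in electronic energy above the separated molecules at B3LYP-D3(BJ)/def2-SVP in the gas phase.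

What does the same level give when its dispersion term is left out? The single points yield a 48.2 kcal/mol barrier in electronic energy above the separated molecules at B3LYP/def2-SVP//B3LYP-D3(BJ)/def2-SVP in the gas phase. As for the term itself, at B3LYP-D3(BJ)/def2-SVP, in electronic energy, the D3(BJ) dispersion term lowers the barrier, counted from the separated molecules, by 4.2 kcal/mol.

What do the two levels with the triple-zeta basis set give? The calculation finds a 54.2 kcal/mol barrier in electronic energy above the separated molecules at M06-2X/def2-TZVP//B3LYP-D3(BJ)/def2-SVP in the gas phase. Beside it stands a 54.2 kcal/mol barrier in electronic energy above the separated molecules at ωB97M-V/def2-TZVP//B3LYP-D3(BJ)/def2-SVP in the gas phase.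

How do these two stand against the level of the geometry? Set against B3LYP-D3(BJ)/def2-SVP, M06-2X/def2-TZVP//B3LYP-D3(BJ)/def2-SVP raises the barrier, counted from the separated molecules, by 10.2 kcal/mol, both in electronic energy in the gas phase. Set against B3LYP-D3(BJ)/def2-SVP, ωB97M-V/def2-TZVP//B3LYP-D3(BJ)/def2-SVP raises the barrier, counted from the separated molecules, by 10.2 kcal/mol, both in electronic energy in the gas phase.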